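How high is the barrier of the step drawn here, and how far does that number differ from one level of theory to the next?

In `C/[CH:8]=[CH:2]/[N-:6][N+:5]#[C:7]c1ccc(Cl)cc1>>C[C@@H:8]1[CH:2]=[N:6][N:5]=[C:7]1c1ccc(Cl)cc1`, C8 carries a methyl group and C7 carries a para-chlorophenyl group, and these two carbons stand at the two ends of a chain of five atoms. C2, double-bonded to C8, is joined to N6, which bears the formal negative charge. N6 is joined to N5, which bears the formal positive charge and is triple-bonded to C7. Reading the two sides against each other, C7-C8 is the new bond. The C2-C8 bond drops to a single bond, N6-C2 rises to a double bond, and C7-N5 drops to a double bond. The right side carries no formal charges. The product holds a five-membered ring.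

As drawn, from left to right, this step is a 1,5-electrocyclisation of an N-vinyl nitrile imine.

The saddle point and the minima on both sides were optimised at B3LYP-D3(BJ)/def2-SVP, in the gas phase. Two further levels are single points on those geometries. Three questions stand open. How high is the barrier at the geometry's own level? What is the reaction energy there? How far does each single-point level shift the barrier?

The setting, unless another is named: electronic energy, B3LYP-D3(BJ)/def2-SVP, the gas phase, with a barrier measured from the reactant at its lowest located minimum.

Forming C7-C8 from the reactant meets a barrier that comes to 17.0 kcal/mol in electronic energy above the reactant at its lowest located minimum at B3LYP-D3(BJ)/def2-SVP in the gas phase. The step as a whole carries a reaction energy of -36.7 kcal/mol in electronic energy between the reactant and the product, each at its lowest located minimum at B3LYP-D3(BJ)/def2-SVP in the gas phase.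

Next comes the single point at B3LYP/def2-SVP. Forming C7-C8 now meets a barrier that comes to 19.4 kcal/mol in electronic energy above the reactant at its lowest located minimum at B3LYP/def2-SVP//B3LYP-D3(BJ)/def2-SVP in the gas phase. The step as a whole carries a reaction energy of -33.0 kcal/mol in electronic energy between the reactant and the product, each at its lowest located minimum at B3LYP/def2-SVP//B3LYP-D3(BJ)/def2-SVP in the gas phase. From B3LYP-D3(BJ)/def2-SVP to B3LYP/def2-SVP//B3LYP-D3(BJ)/def2-SVP the barrier, counted from the reactant at its lowest located minimum, rises by 2.4 kcal/mol; both barriers are in electronic energy in the gas phase.

The other single point stands at M06-2X/6-31G(d). Here the calculation has a barrier that comes to 16.4 kcal/mol in electronic energy above the reactant at its lowest located minimum at M06-2X/6-31G(d)//B3LYP-D3(BJ)/def2-SVP in the gas phase. For the step as a whole it has a reaction energy of -46.9 kcal/mol in electronic energy between the reactant and the product, each at its lowest located minimum at M06-2X/6-31G(d)//B3LYP-D3(BJ)/def2-SVP in the gas phase. From B3LYP-D3(BJ)/def2-SVP to M06-2X/6-31G(d)//B3LYP-D3(BJ)/def2-SVP the barrier, counted from the reactant at its lowest located minimum, moves by 0.6 kcal/mol: the two values count as about the same; both barriers are in electronic energy in the gas phase.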